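`C[N-:1][N+:5]#[C:2]c1ccccc1F.FC(F)(F)[N:9]=[CH2:8]`

We have two bonds to make, C2-N9 and N1-C8, and none to break outright. Let us write the step on the board as drawn: `C[N-:1][N+:5]#[C:2]c1ccccc1F.FC(F)(F)[N:9]=[CH2:8]>>C[N:1]1[N:5]=[C:2](c2ccccc2F)[N:9](C(F)(F)F)[CH2:8]1`. We read the left side slowly, one atom at a time. In the nitrile imine, `C[N-:1][N+:5]#[C:2]c1ccccc1F`, N1 bears a methyl group and the formal negative charge, N5 bears the formal positive charge, and C2 bears an ortho-fluorophenyl ring. In the imine, `[CH2:8]=[N:9]C(F)(F)F`, N9 carries the trifluoromethyl group and C8 is a methylene end.

Now the right side. C2 has gained N9 as a neighbour and N1 has gained C8, so a ring closes. The product holds a five-membered ring. Going round it we pass N1, N5, C2, N9 and C8, and come back to N1. C2-N5 is drawn triple on the left and double on the right, and N9-C8 drops to a single bond. N1 keeps its methyl group, N9 keeps the trifluoromethyl group, and the fluorophenyl ring stays on C2.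

The step drawn here, read from left to right, is a 1,3-dipolar cycloaddition of a nitrile imine to an imine.

The bonds to watch are C2-N9 and N1-C8. For the energies, the level is B3LYP-D3(BJ)/def2-SVP in the gas phase, the energies are given in electronic energy and a barrier is counted from the complex of the two partners, unless something else is named. For the bonds, the bond orders are of Wiberg's kind, in the IAO basis.

C2, N9, N1 and C8 are the atoms to keep on the board as we walk the path from the reactant end. 1% of the way along the stretch of the path in which the bonds change, the electronic energy at B3LYP-D3(BJ)/def2-SVP in the gas phase lies 0.9 kcal/mol above the complex of the two partners; C2-N9 measures 2.67 Å (bond order 0.06), N1-C8 measures 2.44 Å (0.15).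

How high is the saddle point between the two ends? The calculation gives a barrier of 2.7 kcal/mol at B3LYP-D3(BJ)/def2-SVP in the gas phase, in electronic energy, above the complex of the two partners. Beside it stands a barrier of 3.6 kcal/mol at ωB97M-V/def2-TZVP//B3LYP-D3(BJ)/def2-SVP in the gas phase, in electronic energy, above the complex of the two partners.

Where on the way does that transition state stand? The transition state is reached at 29% of the stretch of the path in which the bonds change.

How far have the two forming bonds, C2-N9 and N1-C8, come in bond order at that point? At the transition state the two forming bonds stand, on average, at 22% of their change in bond order; under 40% counts as early and over 60% as late, so it is early; the per cent of the stretch measures something else, the place on the way. As for the profile, the path runs in one stage.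

We look again at C2-N9 and N1-C8. 76% of the way along the stretch of the path in which the bonds change, the electronic energy at B3LYP-D3(BJ)/def2-SVP in the gas phase lies 26.0 kcal/mol below the complex of the two partners; C2-N9 measures 1.77 Å (bond order 0.79), N1-C8 measures 1.52 Å (0.92). At 76% of that stretch the path is not yet at its end: the energy there lies 24.1 kcal/mol above the minimum at the product end of the path. The whole step comes with a reaction energy of -50.1 kcal/mol at B3LYP-D3(BJ)/def2-SVP in the gas phase, in electronic energy, between the minima at the two ends of the path.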